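What can be read off the drawings before anything is computed? The dipole `[CH2:5]=[N+:4]=[N-:1]` is a chain of three atoms: C5 at one end with two hydrogens, N4 in the middle with a formal positive charge, N1 at the other end with a formal negative charge. The alkene `CC(=O)N(C)[C:9](C)=[CH2:3]` has two different ends. C3 is a bare methylene, carrying two hydrogens. C9 carries a methyl group and an amide nitrogen, and that nitrogen bears a methyl group and an acetyl group.

Which bonds have to form? Each end of the dipole must find one end of the alkene, and there are two ways to pair them. On the path named substituted carbon at nitrogen, C5-C3 and N1-C9 form, giving `CC(=O)N(C)[C@:9]1(C)[CH2:3][CH2:5][N:4]=[N:1]1`. On the path named substituted carbon at carbon, C5-C9 and N1-C3 form, giving `CC(=O)N(C)[C:9]1(C)[CH2:5][N:4]=[N:1][CH2:3]1`. On either path C5-N4 drops to a single bond, and C3-C9 drops to a single bond. At each transition state the reacting atoms form a ring of five atoms. The atoms are the same; the pairing differs. C9 ends up bonded to N1 and C3 in one ring, and to C5 and C3 in the other.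

What should one expect from these structures alone? The forecaster reasoned that C5 would be the nucleophilic end of the dipole and N1 its electrophilic end. It thought that the amide nitrogen would push density toward C3. The forecaster mistakenly expected that joining C5 to C3 and N1 to C9 would suit the polarity of both molecules, when in fact C5 and C3 are both nucleophilic ends and so are mismatched. It argued that a slender nitrogen end should reach the substituted C9 at a lower cost than the carbon end of the dipole. The rival pairing would put the carbon end of the dipole on C9 and the nitrogen end on the bare methylene, and the forecaster reasoned that polarity and the cost at C9 would both speak against it, repeating its mistake about polarity, which in fact suits this pairing. The forecaster expected that the substituted carbon at nitrogen path would have the lower barrier. It judged that an amide would be a weaker donor than a true amine, and it expected that the gap would stay short of overwhelming.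

Energies are given in electronic energy at ωB97M-V/def2-TZVP//B3LYP-D3(BJ)/def2-SVP in the gas phase, unless something else is named, and a barrier is counted from the separated molecules. On the two barriers, the blind forecast that the substituted carbon at nitrogen path would have the lower barrier holds: the barrier in electronic energy above the separated molecules at ωB97M-V/def2-TZVP//B3LYP-D3(BJ)/def2-SVP in the gas phase on the substituted carbon at carbon path, 22.7 kcal/mol, is higher than that on the substituted carbon at nitrogen path, 17.8 kcal/mol. As for the size of the separation, the blind forecast of 3.0 kcal/mol for the gap by which the substituted carbon at nitrogen path would lie below the other, both barriers taken in electronic energy above the separated molecules at ωB97M-V/def2-TZVP//B3LYP-D3(BJ)/def2-SVP in the gas phase, came out 1.9 kcal/mol too small, which counts as a hit.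

How large is the gap, then? The barrier in electronic energy above the separated molecules at ωB97M-V/def2-TZVP//B3LYP-D3(BJ)/def2-SVP in the gas phase of the substituted carbon at nitrogen path lies 4.9 kcal/mol below that of the substituted carbon at carbon path. The substituted carbon at nitrogen path is favoured over the substituted carbon at carbon path, of the paths computed.

A gap between two barriers raises a further question: what distinguishes the two saddle points in shape? Bond lengths are the place to begin. Take the substituted carbon at nitrogen path, where C5 meets C3 and N1 meets C9. The optimised structure shows C5-C3 at 2.18 Å and N1-C9 at 2.39 Å at the transition state of the substituted carbon at nitrogen path. Now the rival path, where C5 meets C9 and N1 meets C3. Its saddle point has C5-C9 at 2.27 Å and N1-C3 at 2.18 Å at the transition state of the substituted carbon at carbon path.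

Lengths are one measure; bond orders are another. The bond orders are of Wiberg's kind, in the IAO basis, at B3LYP-D3(BJ)/def2-SVP. How far have the forming bonds come? The mean share of their change in bond order that the two forming bonds have made at the transition state of the substituted carbon at carbon path, 37%, and that at the transition state of the substituted carbon at nitrogen path, 32%, are about the same. Does either forming bond run ahead on the substituted carbon at carbon path? At the transition state of the substituted carbon at carbon path, C5-C9 and N1-C3 are about equally far along. A single number expresses that balance for both saddle points. The synchronicity at the transition state of the substituted carbon at nitrogen path, 0.82, is smaller than that at the transition state of the substituted carbon at carbon path, 0.98.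

Where on the path do the two saddle points stand? The transition state is early in both paths. The two products remain to be weighed. The reaction energy in electronic energy between the separate, relaxed molecules of the two sides at ωB97M-V/def2-TZVP//B3LYP-D3(BJ)/def2-SVP in the gas phase on the substituted carbon at carbon path, -35.1 kcal/mol, is higher than that on the substituted carbon at nitrogen path, -38.2 kcal/mol.

A sceptic's last question concerns the method. The barrier in electronic energy above the separated molecules at B3LYP-D3(BJ)/def2-SVP in the gas phase on the substituted carbon at nitrogen path, 14.0 kcal/mol, is lower than that on the substituted carbon at carbon path, 19.3 kcal/mol.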